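Look at the ring as it is drawn, `N[C@@H:3]1[C:1](=O)N[C:7](=O)[C@H:2]1O`. It is a ring of five atoms: one nitrogen, two carbonyl carbons and two saturated carbons. C1 and C7 are the carbonyl carbons, and both are bonded to the ring nitrogen. C3 carries the amino group and is bonded to C1. C2 carries the hydroxy group and is bonded to C7. C2 and C3 are bonded to each other.

What has to happen? The products are `N/[CH:3]=[CH:2]/O` and `O=[c:1]1[nH][c:7]1=O`. C3-C1 breaks, C2-C7 breaks, and C7-C1 forms, so the two carbonyl carbons and the nitrogen end up in a ring of three atoms. C2 and C3 leave as one fragment, and C2-C3 rises to a double bond. At the transition state the reacting atoms C1, C3, C2 and C7 form a ring of four atoms.

Before you see any numbers, consider what a forecaster made of the structures alone. The forecaster reasoned that the small product ring with its two adjacent carbonyl groups would lie well above the reactant, so the barrier should be very high. It reasoned that the amino nitrogen on C3 should support the departure of C1 better than the hydroxy oxygen on C2 could support the departure of C7. It therefore expected C3-C1 to stretch before C2-C7. The forecaster thought that a costly product and a ring closure near the end should give a late transition state. With one bond going well ahead of the other, it expected a path in two stages.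

Now walk the path with me. Two conventions come before anything else. On energies, barriers are counted from the minimum at the reactant end of the path; unless something else is named they are given in electronic energy, in the gas phase, at B3LYP-D3(BJ)/def2-SVP. On the bonding, the charges are IAO charges and the bond orders are of Wiberg's kind, in the IAO basis.

Where do the three bonds stand near the start of the stretch? Keep your eye on the contact between the two carbonyl carbons and on the bond from C3: 26% into the stretch of the path in which the bonds change, the electronic energy at B3LYP-D3(BJ)/def2-SVP in the gas phase stands at 74.4 kcal/mol above the minimum at the reactant end of the path; C7-C1 is 1.92 Å long (bond order 0.19), C2-C7 is 1.51 Å long (0.93), C3-C1 is 2.22 Å long (0.49).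

How high is the top? The saddle point of this path has a barrier in electronic energy above the minimum at the reactant end of the path at B3LYP-D3(BJ)/def2-SVP in the gas phase that comes to 94.3 kcal/mol. Beside it the second level yields a barrier in electronic energy above the minimum at the reactant end of the path at ωB97M-V/def2-TZVP//B3LYP-D3(BJ)/def2-SVP in the gas phase that comes to 97.5 kcal/mol. On the height, then, the blind forecast of 70.0 kcal/mol for the barrier in electronic energy above the minimum at the reactant end of the path at B3LYP-D3(BJ)/def2-SVP in the gas phase lies 24.3 kcal/mol under the calculated value.

And where on the path is that top? The transition state lies at 54% of the stretch of the path in which the bonds change. The blind forecast that the transition state would be late holds: judged by how far the bond changes have come, the transition state is late.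

Do the bonds change one by one? Take each in turn and ask where it passes the midpoint of its own change. For the bond at the amino carbon, C3-C1 reaches half of its change at 28% of the stretch of the path in which the bonds change. For the bond between the carbonyl carbons, C7-C1 reaches half of its change at 41% of that stretch. For the bond at the hydroxy carbon, C2-C7 reaches half of its change at 77% of that stretch. The sequence of the two breaking bonds: the blind forecast that C3-C1 would change before C2-C7 along the path holds: along the path C2-C7 lags behind C3-C1. As for the closing ring and the bond at C2, along the path C7-C1 changes before C2-C7. The ring closure, which the forecaster expected near the end, comes earlier than that.

What about the shape of the path as a whole? Here the blind forecast that the path would run in two stages does not hold: the path runs in one stage.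

Go on to the product end and look at what still links the two fragments, namely the contact between C2 and C7: 99% into the stretch of the path in which the bonds change, the electronic energy at B3LYP-D3(BJ)/def2-SVP in the gas phase stands at 81.9 kcal/mol above the minimum at the reactant end of the path; C7-C1 is 1.46 Å long (bond order 0.90), C2-C7 is 2.28 Å long (0.19), C3-C1 is 2.99 Å long (0.00).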